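`o1[cH:7][cH:5][cH:1][cH:3]1.C/[CH:9]=[CH:8]/C#N`

Look at the ring of six atoms in which everything happens at the saddle point: C7, C5, C1 and C3 come from the furan `c1ccoc1`, while C9 and C8 come from the nitrile `C/C=C/C#N`. You can trace the ring with a finger on the labelled reaction, `o1[cH:7][cH:5][cH:1][cH:3]1.C/[CH:9]=[CH:8]/C#N>>C[C@@H:9]1[C@H:7]2O[C@H:3]([CH:1]=[CH:5]2)[C@H:8]1C#N`. Which bonds are new? C7-C9 forms and C3-C8 forms, and these two new bonds tie the two molecules into the bicyclic product `C[C@H:9]1[C@H:8](C#N)[C@H:3]2[CH:1]=[CH:5][C@@H:7]1O2`. What becomes of the bonds inside the ring? C7-C5 drops to a single bond, C1-C3 drops to a single bond, C9-C8 drops to a single bond, and C5-C1 rises to a double bond. The methyl group stays on C9 and the cyano group stays on C8. The ring oxygen keeps its bonds to C7 and C3 and ends up as the bridge of the product. The approach studied here is the exo one.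

Now you need a convention before any energy is named: the level is B3LYP-D3(BJ)/def2-SVP in the gas phase and the energies are given in electronic energy, unless something else is named; a barrier is counted from the separated molecules. The saddle point and the minima on both sides were optimised there; every other level is a single point on those structures. That leaves you with two questions. What does each change of level do to the barrier of this step? And how high is the barrier at each of them?

Take the shifts in turn, starting with the partner level that keeps the basis set. As the calculation has it, going from B3LYP-D3(BJ)/def2-SVP to B3LYP/def2-SVP//B3LYP-D3(BJ)/def2-SVP, in electronic energy in the gas phase, raises the barrier, counted from the separated molecules, by 8.4 kcal/mol. Next, keep the starting functional and exchange the basis set: going from B3LYP-D3(BJ)/def2-SVP to B3LYP-D3(BJ)/6-31G(d)//B3LYP-D3(BJ)/def2-SVP, in electronic energy in the gas phase, lowers the barrier, counted from the separated molecules, by 1.2 kcal/mol. What about a different functional with that second basis set? Here going from B3LYP-D3(BJ)/def2-SVP to M06-2X/6-31G(d)//B3LYP-D3(BJ)/def2-SVP, in electronic energy in the gas phase, moves the barrier, counted from the separated molecules, by 0.7 kcal/mol, which counts as about the same. One level remains, and going from B3LYP-D3(BJ)/def2-SVP to ωB97X-D/def2-TZVP//B3LYP-D3(BJ)/def2-SVP, in electronic energy in the gas phase, raises the barrier, counted from the separated molecules, by 4.7 kcal/mol.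

Now you can take in the barriers themselves, in the same order of levels: with the saddle point and the minima on both sides kept as optimised at B3LYP-D3(BJ)/def2-SVP, the barrier in electronic energy above the separated molecules in the gas phase comes to 19.0 kcal/mol at B3LYP-D3(BJ)/def2-SVP, 27.4 kcal/mol at B3LYP/def2-SVP, 17.9 kcal/mol at B3LYP-D3(BJ)/6-31G(d), 18.3 kcal/mol at M06-2X/6-31G(d) and 23.8 kcal/mol at ωB97X-D/def2-TZVP.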